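Let us put the step on the board: `COC(=O)[N:9]=[N+:1]=[N-:4].COC(=O)C[C:2]#[C:3]C>>COC(=O)C[c:2]1[n:4][n:1][n:9](C(=O)OC)[c:3]1C`. N9 of the azide carries a methoxycarbonyl group, N1 is the middle nitrogen of the chain, and N4 is its bare end. On the alkyne, C2 carries a methylene group that leads on to a methyl ester, while C3 carries a plain methyl group. Reading across the arrow, N9 is now bonded to C3 and N4 to C2, so two bonds form, N9-C3 and N4-C2. The product as drawn has a five-membered ring of three nitrogens and two carbons, with the methoxycarbonyl group still on N9 and both carbon substituents still in place. The step drawn here, read from left to right, is a 1,3-dipolar cycloaddition of an azide to an alkyne.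

We work from a single set of optimised structures. The saddle point and the minima on both sides are optimised at B3LYP-D3(BJ)/def2-SVP, and each of the other levels we bring in is a single point on those structures. That leaves us with plain questions. How high does the barrier come out at each level? What reaction energy does each level give? And how far does each level's barrier lie from the number at the geometry's own level?

Unless the sentence names something else, read every energy as electronic energy at B3LYP-D3(BJ)/def2-SVP in the gas phase and every barrier as measured from the separated molecules. The step carries a barrier that comes to 12.7 kcal/mol above the separated molecules, in electronic energy at B3LYP-D3(BJ)/def2-SVP in the gas phase. We keep the structures and take the levels in the order of their names: B3LYP/6-31G(d), then ωB97X-D/6-311+G(d,p), then ωB97X-D/def2-TZVP. The same saddle point now carries a barrier that comes to 17.5 kcal/mol above the separated molecules, in electronic energy at B3LYP/6-31G(d)//B3LYP-D3(BJ)/def2-SVP in the gas phase. Our next single point yields a barrier that comes to 19.2 kcal/mol above the separated molecules, in electronic energy at ωB97X-D/6-311+G(d,p)//B3LYP-D3(BJ)/def2-SVP in the gas phase. And the third single point brings a barrier that comes to 21.6 kcal/mol above the separated molecules, in electronic energy at ωB97X-D/def2-TZVP//B3LYP-D3(BJ)/def2-SVP in the gas phase.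

Now the other end of the step. The optimised minima give a reaction energy of -69.3 kcal/mol between the separate, relaxed molecules of the two sides, in electronic energy at B3LYP-D3(BJ)/def2-SVP in the gas phase. The first of our three single points gives a reaction energy of -63.2 kcal/mol between the separate, relaxed molecules of the two sides, in electronic energy at B3LYP/6-31G(d)//B3LYP-D3(BJ)/def2-SVP in the gas phase. From the next one we read a reaction energy of -69.2 kcal/mol between the separate, relaxed molecules of the two sides, in electronic energy at ωB97X-D/6-311+G(d,p)//B3LYP-D3(BJ)/def2-SVP in the gas phase. The third one brings a reaction energy of -66.7 kcal/mol between the separate, relaxed molecules of the two sides, in electronic energy at ωB97X-D/def2-TZVP//B3LYP-D3(BJ)/def2-SVP in the gas phase.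

We return to the saddle point and set each barrier beside the one at the geometry's own level, keeping our order of levels. Taking the first of the three, in electronic energy in the gas phase, the change from B3LYP-D3(BJ)/def2-SVP to B3LYP/6-31G(d)//B3LYP-D3(BJ)/def2-SVP raises the barrier, counted from the separated molecules, by 4.8 kcal/mol. For the next one, in electronic energy in the gas phase, the change from B3LYP-D3(BJ)/def2-SVP to ωB97X-D/6-311+G(d,p)//B3LYP-D3(BJ)/def2-SVP raises the barrier, counted from the separated molecules, by 6.5 kcal/mol. And for the third, in electronic energy in the gas phase, the change from B3LYP-D3(BJ)/def2-SVP to ωB97X-D/def2-TZVP//B3LYP-D3(BJ)/def2-SVP raises the barrier, counted from the separated molecules, by 8.9 kcal/mol.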